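On seeing these two molecules, the forecaster thought of a four-centre group exchange. Partner A is `[H]/N=[CH:8]\[O:9]C`, which bears C8 and O9, and partner B is `N=[C:4]=[N:1]N`, which bears N1 and C4. In the drawing, C8 carries a hydrogen, O9 and an imine nitrogen, and O9 carries the methyl group. C4 is the central carbon of partner B, with a double bond to N1 and another to the second nitrogen, and N1 carries the amino group. Two bonds form, N1-C8 and C4-O9, and C8-O9 breaks. N1-C4 drops to a single bond. The atoms C4, N1, C8 and O9 make up the ring of four atoms at the transition state.

The forecaster argued that C4 should be strongly electrophilic as the central carbon between two double bonds. It expected a lone pair on O9 to reach for that carbon. The amino group should make N1 a better nucleophile, and C8 should be electrophilic enough to accept it. The forecaster thought the amino group should also help the partner that receives O9. Those features should keep the barrier below that of an unassisted shift on a hydrocarbon. The forecaster judged that the four-membered ring would cost energy, and it reasoned that breaking a strong carbon-oxygen bond would cost more. From both sides of that ledger it reached a figure for the barrier above the complex.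

The forecaster then turned to the shape of the transition state. It expected the breaking bond to be strongly stretched from its normal length. It reasoned that the nucleophilic nitrogen should approach early, which would leave the forming bond to C8 short for a forming bond. The forecaster pictured both bond changes as partway done. The transition state should therefore stand near the middle of the path.

Now the optimised structures. The path has a single stage. Along the breaking bond the path gives C8-O9 at 1.35 Å at the reactant end of the path and then C8-O9 at 1.62 Å at the transition state. The forecast of 1.90 Å for C8-O9 came out 0.28 Å too long. For the new bond to nitrogen the calculation has N1-C8 at 1.40 Å at the product end of the path and, back along the path, N1-C8 at 1.65 Å at the transition state. The forecast of 1.70 Å for N1-C8 came out 0.05 Å too long, which counts as a hit. The new bond to oxygen shows C4-O9 at 1.93 Å and then C4-O9 at 1.36 Å at the product end of the path. Within the ring, C4-O9 at the transition state, 1.93 Å, is longer than C8-O9, 1.62 Å.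

Lengths alone give only part of the picture, and bond orders come next. Here bond orders are Wiberg bond orders in the IAO basis and charges are IAO charges, at B3LYP-D3(BJ)/def2-SVP. The three bonds on the list of forming and breaking bonds show a bond order of 0.62 for N1-C8 at the transition state, a bond order of 0.32 for C4-O9 and a bond order of 0.60 for C8-O9. The old double bond inside partner B stands at a bond order of 1.48 for N1-C4. N1-C8 has made 57% of its change in bond order, and C4-O9 has made 31% of its change in bond order. C8-O9 has made 44% of its change in bond order. The three forming and breaking bonds have made 44% of their change in bond order on average. The blind forecast that the transition state would be central holds: the transition state is central.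

Which way does electron density move between the two molecules? Partner B has the HOMO of partner B at -6.2 eV at B3LYP-D3(BJ)/def2-SVP, and partner A has the LUMO of partner A at 0.4 eV at B3LYP-D3(BJ)/def2-SVP. The gap from the HOMO of partner B to the LUMO of partner A at B3LYP-D3(BJ)/def2-SVP, 6.6 eV, is smaller than the gap from the HOMO of partner A to the LUMO of partner B at B3LYP-D3(BJ)/def2-SVP, 7.3 eV. In the calculation, partner B has given up 0.23 e of charge at the transition state, and partner A has taken up 0.23 e of charge at the transition state. On the atoms of partner B, C4 carries 0.28 e on C4 at the reactant end of the path and then 0.40 e on C4 at the transition state. N1 carries -0.22 e on N1 at the reactant end of the path and then -0.13 e on N1 at the transition state.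

What remains is the price of the whole change. The level is ωB97M-V/def2-TZVP//B3LYP-D3(BJ)/def2-SVP in the gas phase and the energies are given in electronic energy, unless something else is named; a barrier is counted from the complex of the two partners. Getting each molecule into shape is the opening charge: the electronic distortion energy of partner B at B3LYP-D3(BJ)/def2-SVP in the gas phase, 17.3 kcal/mol, is smaller than that of partner A, 40.8 kcal/mol. Against that stands an electronic interaction energy of -17.5 kcal/mol between the two distorted partners at the transition state at B3LYP-D3(BJ)/def2-SVP in the gas phase. The whole step has a reaction energy in electronic energy between the minima at the two ends of the path at ωB97M-V/def2-TZVP//B3LYP-D3(BJ)/def2-SVP in the gas phase that comes to -21.0 kcal/mol. Now for the height of the pass. On the geometries optimised at B3LYP-D3(BJ)/def2-SVP, the saddle point's and those of the minima on both sides, the barrier in electronic energy above the complex of the two partners in the gas phase comes to 49.7 kcal/mol at B3LYP-D3(BJ)/def2-SVP, 53.7 kcal/mol at M06-2X/def2-TZVP and 51.3 kcal/mol at ωB97M-V/def2-TZVP. The blind forecast of 32.0 kcal/mol for the barrier in electronic energy above the complex of the two partners at ωB97M-V/def2-TZVP//B3LYP-D3(BJ)/def2-SVP in the gas phase came out 19.3 kcal/mol too low.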